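`C[Si](C)(C)[C@H:8]1[C:7](=O)[CH:1]=[C:4]1C(F)(F)F`

A: Two structures, one change: the group on C8. The trimethylsilyl member is `C[Si](C)(C)[C@H:8]1[C:7](=O)[CH:1]=[C:4]1C(F)(F)F`, the difluoromethyl member is `O=[C:7]1[CH:1]=[C:4](C(F)(F)F)[C@@H:8]1C(F)F`. Each keeps the trifluoromethyl group on C4, the carbonyl at C7 and the hydrogen on C1.

B: Where does that group stand relative to the reacting atoms?

A: Directly on one of them. Each molecule has a four-membered ring. The trimethylsilyl member opens it like this: `C[Si](C)(C)[C@H:8]1[C:7](=O)[CH:1]=[C:4]1C(F)(F)F>>C[Si](C)(C)/[CH:8]=[C:4](/C(F)(F)F)[CH:1]=[C:7]=O`. C7-C8 breaks, and C8 is the atom that carries the varied group. C4-C8 gains double-bond character, C7-C1 gains double-bond character, and C1-C4 drops to a single bond.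

B: What does the change at C8 do to the barrier? Where on the path does each transition state stand? What charge does each carry at the two ends of the breaking bond?

A: For the barriers, unless something else is named, an energy here is an electronic energy at ωB97M-V/def2-TZVP on geometries from B3LYP-D3(BJ)/def2-SVP in the gas phase, and a barrier is counted from the minimum at the reactant end of the path. From the trimethylsilyl member to the difluoromethyl member the barrier in electronic energy above the minimum at the reactant end of the path at ωB97M-V/def2-TZVP//B3LYP-D3(BJ)/def2-SVP in the gas phase goes up by 4.5 kcal/mol, from 24.9 kcal/mol to 29.4 kcal/mol.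

B: Now each transition state. Where on the path does each member's stand?

A: The transition state of the trimethylsilyl member is central, whereas the transition state of the difluoromethyl member is late.

B: C8 carries the varied group and is one end of C7-C8, the bond that breaks. What charge sits on it at each transition state?

A: The charges are IAO charges and the bond orders are of Wiberg's kind, in the IAO basis, at B3LYP-D3(BJ)/def2-SVP. The charge on C8 at the transition state of the difluoromethyl member, -0.28 e, is more positive than that at the transition state of the trimethylsilyl member, -0.50 e.

B: And C7, the other end of that bond?

A: The charge on C7 at the transition state of the trimethylsilyl member, 0.41 e, and that at the transition state of the difluoromethyl member, 0.43 e, are about the same.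

B: Where does each step end? Both open chains carry C7 double-bonded to oxygen and to C1, with C4-C8 as a double bond: `C[Si](C)(C)/C=C(\C=C=O)C(F)(F)F` and `O=C=C/C(=C\C(F)F)C(F)(F)F`.

A: The reaction energy in electronic energy between the minima at the two ends of the path at ωB97M-V/def2-TZVP//B3LYP-D3(BJ)/def2-SVP in the gas phase for the difluoromethyl member, -3.0 kcal/mol, is lower than that for the trimethylsilyl member, -1.5 kcal/mol.

B: And the two barriers on the level used for the geometries?

A: The calculation has a 22.8 kcal/mol barrier in electronic energy above the minimum at the reactant end of the path at B3LYP-D3(BJ)/def2-SVP in the gas phase for the trimethylsilyl member, beside a 26.8 kcal/mol barrier in electronic energy above the minimum at the reactant end of the path at B3LYP-D3(BJ)/def2-SVP in the gas phase for the difluoromethyl member.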